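`Clc1ccccc1[C@H:6]([CH:4]=[CH2:2])[S:5][C:3]#[N:7]`

On the left of the drawing, C6 carries an ortho-chlorophenyl ring, one hydrogen, a vinyl group made of C4 and C2, and the sulfur S5. S5 in turn carries the cyano group, C3 and N7, and C2 is a bare methylene end. The whole change reads `Clc1ccccc1[C@H:6]([CH:4]=[CH2:2])[S:5][C:3]#[N:7]>>Clc1ccccc1/[CH:6]=[CH:4]\[CH2:2][N:7]=[C:3]=[S:5]`. The step drawn here, read from left to right, is a [3,3]-sigmatropic rearrangement of an allylic cyanate or thiocyanate to an isocyanate or isothiocyanate. Reading the two sides atom by atom, N7-C2 forms and S5-C6 breaks in the same step. C6-C4 rises to a double bond, C4-C2 drops to a single bond, C3-N7 drops from a triple to a double bond and C3-S5 rises to a double bond. The reacting atoms form a ring of six atoms at the transition state.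

The forecaster reasoned that the aryl ring would stabilise partial positive character at C6 and would bring the barrier down somewhat. It reasoned that the new C6-C4 double bond would be conjugated with the ring and would make the reaction energy more negative. It thought the isothiocyanate should be the more stable isomer, with a carbon-nitrogen bond taking the place of a weaker carbon-sulfur bond. It reasoned that the cis alkene would cost a little, but it judged the reaction clearly downhill overall.

How high is the climb? The level is ωB97M-V/def2-TZVP//B3LYP-D3(BJ)/def2-SVP in the gas phase, the energies are given in electronic energy and a barrier is counted from the reactant at its lowest located minimum, unless something else is named. The calculation gives a barrier that comes to 26.9 kcal/mol above the reactant at its lowest located minimum, in electronic energy at ωB97M-V/def2-TZVP//B3LYP-D3(BJ)/def2-SVP in the gas phase. The blind forecast of 23.0 kcal/mol for the barrier in electronic energy above the reactant at its lowest located minimum at ωB97M-V/def2-TZVP//B3LYP-D3(BJ)/def2-SVP in the gas phase came out 3.9 kcal/mol too low.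

Zero-point energy is the vibrational energy that a molecule keeps even at absolute zero. With that term included, the saddle point stands at a barrier that comes to 26.9 kcal/mol above the reactant at its lowest located minimum, in electronic energy with zero-point energy at ωB97M-V/def2-TZVP//B3LYP-D3(BJ)/def2-SVP in the gas phase. The enthalpy figure is a barrier that comes to 26.3 kcal/mol above the reactant at its lowest located minimum, in enthalpy at ωB97M-V/def2-TZVP//B3LYP-D3(BJ)/def2-SVP in the gas phase. Going on to free energy brings a barrier that comes to 28.0 kcal/mol above the reactant at its lowest located minimum, in free energy (harmonic, 1 atm) at ωB97M-V/def2-TZVP//B3LYP-D3(BJ)/def2-SVP in the gas phase. The Grimme treatment of the low modes brings a barrier that comes to 27.5 kcal/mol above the reactant at its lowest located minimum, in free energy (low modes after Grimme, 1 atm) at ωB97M-V/def2-TZVP//B3LYP-D3(BJ)/def2-SVP in the gas phase. The molar standard state has a barrier that comes to 28.0 kcal/mol above the reactant at its lowest located minimum, in free energy (harmonic, 1 M) at ωB97M-V/def2-TZVP//B3LYP-D3(BJ)/def2-SVP in the gas phase and a barrier that comes to 27.5 kcal/mol above the reactant at its lowest located minimum, in free energy (low modes after Grimme, 1 M) at ωB97M-V/def2-TZVP//B3LYP-D3(BJ)/def2-SVP in the gas phase.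

Where does the count start? Back in electronic energy, the path itself starts from a minimum of its own, and from there the calculation has a barrier that comes to 26.1 kcal/mol above the minimum at the reactant end of the path, in electronic energy at ωB97M-V/def2-TZVP//B3LYP-D3(BJ)/def2-SVP in the gas phase.

Now to where the step leads. The path ends with a reaction energy of -7.1 kcal/mol between the minima at the two ends of the path, in electronic energy at ωB97M-V/def2-TZVP//B3LYP-D3(BJ)/def2-SVP in the gas phase. The geometry calculation has a reaction energy of -14.7 kcal/mol between the minima at the two ends of the path, in electronic energy at B3LYP-D3(BJ)/def2-SVP in the gas phase. The step closes on a reaction energy of -6.3 kcal/mol between the reactant and the product, each at its lowest located minimum, in electronic energy at ωB97M-V/def2-TZVP//B3LYP-D3(BJ)/def2-SVP in the gas phase. The blind forecast of -12.0 kcal/mol for the reaction energy in electronic energy between the reactant and the product, each at its lowest located minimum at ωB97M-V/def2-TZVP//B3LYP-D3(BJ)/def2-SVP in the gas phase came out 5.7 kcal/mol too low.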